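I start with what the forecaster had. It had the structures, the bonds that change, the level and the medium. It had no number from the calculation. I take the same drawing and read it the same way: `O=[N+]([O-])c1ccc([C:8]#[N+:2][O-:6])cc1.C[C:1]#[CH:3]>>C[c:1]1[o:6][n:2][c:8](-c2ccc([N+](=O)[O-])cc2)[cH:3]1`.

The step drawn here, read from left to right, is a 1,3-dipolar cycloaddition of a nitrile oxide to an alkyne.

Partner A is `O=[N+]([O-])c1ccc([C:8]#[N+:2][O-:6])cc1`, which bears N2, O6 and C8, and partner B is `[CH:3]#[C:1]C`, which bears C1 and C3. I fix the atoms now. C8 carries a benzene ring, and that ring has a nitro group at the para position. C8 is joined to N2, and N2 is joined to O6. In partner B, C1 carries the methyl group and C3 carries the hydrogen. What has to happen? Two bonds form: C8-C3 and O6-C1. The product ring has five atoms: C1, O6, N2, C8 and C3. That is all the drawing gives me.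

Now I retell the forecaster's reasoning. The forecaster reasoned that C8 is the more electrophilic terminus of partner A. It expected the nitro group to lower the unoccupied orbital of partner A further. It also expected the terminal carbon C3 to carry the larger coefficient in the occupied orbital of partner B. The forecaster concluded that C8-C3 should be the shorter forming bond at the transition state. It expected O6-C1 to stand noticeably longer, since oxygen should be the less reactive terminus and C1 should feel its methyl group. For the energy, the forecaster reasoned that partner A and partner B should gain a little from matched polarity. It expected a moderate climb from the complex of the two partners. For the look of the saddle point, the forecaster expected forming bonds still long against their final ring lengths. It expected the alkyne to be only modestly bent. The forecaster concluded that the transition state would be early.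

Now the calculation, one question at a time. Is there a true saddle point to talk about? The structure has a single imaginary frequency of 423i cm-1. I go to the carbon-carbon bond. The optimised structure has C8-C3 at 2.22 Å at the transition state. The forecast of 2.20 Å for C8-C3 is 0.02 Å shorter than the calculated value and counts as a hit. Now the carbon-oxygen bond. The same structure has O6-C1 at 2.43 Å. The forecast of 2.50 Å for O6-C1 is 0.07 Å longer than the calculated value and counts as a hit. I want the ends of these bonds for scale. The ring in the product has C8-C3 at 1.43 Å at the product end of the path and O6-C1 at 1.35 Å.

Lengths alone leave me short of a measure of progress. I switch to bond orders. By bond order is meant the Wiberg bond order in the IAO basis, by charge the IAO charge, at B3LYP-D3(BJ)/def2-SVP. The two new contacts show a bond order of 0.26 for C8-C3 at the transition state and a bond order of 0.16 for O6-C1. The three bonds inside the partners show a bond order of 1.44 for N2-O6, a bond order of 2.06 for C8-N2 and a bond order of 2.61 for C3-C1. How far along is the step at this point? C8-C3 has made 22% of its change in bond order. O6-C1 has made 14% of its change in bond order. On average the two forming bonds stand at 18% of their change in bond order. The blind forecast that the transition state would be early holds: the saddle point is early.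

Next I ask about the motion and the path. Of the stretching of the two forming bonds in the imaginary mode, C8-C3 makes up 69%. Along the path the bonds change in one stage.

I turn to the orbitals of the two partners. The gap from the HOMO of partner A to the LUMO of partner B at B3LYP-D3(BJ)/def2-SVP, 8.5 eV, is larger than the gap from the HOMO of partner B to the LUMO of partner A at B3LYP-D3(BJ)/def2-SVP, 4.2 eV. Where has charge gone at the saddle point? Partner A has taken up 0.04 e of charge at the transition state, and partner B has given up 0.04 e of charge at the transition state.

The energy comes at the end, and I need its terms settled before any figure. What follows is electronic energy at ωB97M-V/def2-TZVP on geometries from B3LYP-D3(BJ)/def2-SVP in the gas phase, with each barrier counted from the complex of the two partners, wherever nothing else is named. The whole step comes with a -82.8 kcal/mol reaction energy at ωB97M-V/def2-TZVP//B3LYP-D3(BJ)/def2-SVP in the gas phase, in electronic energy, between the minima at the two ends of the path. The climb comes out as a barrier of 18.6 kcal/mol at ωB97M-V/def2-TZVP//B3LYP-D3(BJ)/def2-SVP in the gas phase, in electronic energy, above the complex of the two partners. The blind forecast of 13.0 kcal/mol for the barrier in electronic energy above the complex of the two partners at ωB97M-V/def2-TZVP//B3LYP-D3(BJ)/def2-SVP in the gas phase lies 5.6 kcal/mol under the calculated value.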